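`O=[S@@:7]1[CH2:6][CH:3]=[CH:9][C@@H:2](c2ccncc2)[O:5]1`

C2 of `O=[S@@:7]1[CH2:6][CH:3]=[CH:9][C@@H:2](c2ccncc2)[O:5]1` carries a pyridine ring and is bonded to O5, while C6 is a plain methylene end bonded to S7. S7 also bears the sulfinyl oxygen. The six-membered ring runs S7, C6, C3, C9, C2, O5, and its one double bond lies between C3 and C9.

The step as drawn is `O=[S@@:7]1[CH2:6][CH:3]=[CH:9][C@@H:2](c2ccncc2)[O:5]1>>O=[S:7]=[O:5].c1cc(/[CH:2]=[CH:9]\[CH:3]=[CH2:6])ccn1`. As drawn, from left to right, this step is a retro-hetero-Diels-Alder loss of sulfur dioxide from a sultine to a diene.

Two bonds have to break, C6-S7 and C2-O5. In the drawn product, C6-C3 rises to a double bond, C9-C2 rises to a double bond, O5-S7 rises to a double bond, and C3-C9 drops to a single bond. Before the bonds are followed any further, one convention is needed: the bond orders are of Wiberg's kind, in the IAO basis and the charges are IAO charges, at B3LYP-D3(BJ)/def2-SVP.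

From these structures, the forecaster reasoned that the pyridine ring would spread out the partial positive and radical-like character developing at C2. C2-O5 should therefore stretch readily and early. C6-S7 was expected to lag for want of a stabilizing group on C6. The forecaster concluded that C2-O5 would be further along at the transition state. It also reasoned that C6-S7 should be the longer distance there since it starts longer. The forecaster thought the gain of a conjugated diene and a stable small molecule should make the loss easy, and it argued that the pyridine ring should lower the barrier a little further.

Now to the structures themselves. The starting ring has a C6-S7 distance of 1.85 Å at the reactant end of the path and a C2-O5 distance of 1.43 Å. At the saddle point, the optimised structure has 2.24 Å for C6-S7 and 2.00 Å for C2-O5 at the transition state. The forecast of 2.30 Å for C6-S7 came out 0.06 Å too long, which counts as a hit. For the oxygen end of the ring, the forecast of 2.10 Å for C2-O5 came out 0.10 Å too long, which counts as a hit.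

How far have the two breaking bonds come? The calculation finds a bond order of 0.43 for C6-S7 and a bond order of 0.37 for C2-O5. C6-S7 stands at 52% of its change in bond order, and C2-O5 stands at 61% of its change in bond order. The blind forecast that C2-O5 would be further along than C6-S7 at the transition state has the numbers leaning in its favour: they put C2-O5 ahead, though not by enough on every measure for a firm call.

The carbon chain is changing in the same step, with a bond order of 1.35 for C6-C3 at the transition state, a bond order of 1.35 for C9-C2 and a bond order of 1.49 for C3-C9. On the sulfur side, the departing fragment shows a bond order of 1.09 for O5-S7.

Where does this point lie between the two ends? Across the breaking bonds, the two breaking bonds have made 56% of their change in bond order on average. This is a central transition state, with a synchronicity of 0.92 at the transition state. The path has a single stage.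

That leaves the height of the step. Energies are given in electronic energy at ωB97M-V/def2-TZVP//B3LYP-D3(BJ)/def2-SVP in the gas phase, unless something else is named, and a barrier is counted from the minimum at the reactant end of the path. The path computed for this step runs through the endo saddle point. The climb comes out as a barrier in electronic energy above the minimum at the reactant end of the path at ωB97M-V/def2-TZVP//B3LYP-D3(BJ)/def2-SVP in the gas phase that comes to 26.6 kcal/mol. The blind forecast of 21.0 kcal/mol for the barrier in electronic energy above the minimum at the reactant end of the path at ωB97M-V/def2-TZVP//B3LYP-D3(BJ)/def2-SVP in the gas phase came out 5.6 kcal/mol too low.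

For the end of the step, the calculation has a reaction energy in electronic energy between the minima at the two ends of the path at ωB97M-V/def2-TZVP//B3LYP-D3(BJ)/def2-SVP in the gas phase that comes to 6.4 kcal/mol.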